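The first partner, `N#Cc1cccc([C:6]#[N+:1][O-:3])c1`, carries a nitrile oxide unit: carbon C6 is triply bonded to N1, which bears a formal positive charge, and N1 is bonded to O3, which bears a formal negative charge. C6 is attached to a benzene ring that holds a cyano group in the meta position. The second partner, `COC(=O)[C:5]#[C:2]C(F)(F)F`, is an alkyne. Its carbon C5 carries a methyl ester group, and its carbon C2 carries a trifluoromethyl group.

The product is `COC(=O)[c:5]1[c:6](-c2cccc(C#N)c2)[n:1][o:3][c:2]1C(F)(F)F`. In it C6, N1, O3, C2 and C5 make up a ring of five atoms. The aryl group still stands on C6, the ester group on C5 and the trifluoromethyl group on C2. Reading the two sides against each other gives the bonds that change. C6-C5 forms. O3-C2 forms. The triple bond of the alkyne and the triple bond of the nitrile oxide both become ring bonds as drawn.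

Several things are open. Does the path pass through an intermediate? Where on the path does the transition state lie? How long are the two new bonds there, and how high is the barrier?

Two conventions come in ahead of any number. On the bonding measures, charges are IAO charges and bond orders are Wiberg bond orders in the IAO basis. On the energies, what follows is electronic energy at B3LYP-D3(BJ)/def2-SVP in the gas phase wherever nothing else is named, with each barrier counted from the complex of the two partners.

The number of stages is settled at once: the path runs in one stage. The reacting atoms form a ring of five atoms at the transition state.

Where does the top of the path stand? According to the calculation, the transition state lies at 29% of the stretch of the path in which the bonds change, and judged by how far the bond changes have come, the transition state is early.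

What there is to look at in the molecule at that place is the pair of contacts that close the ring, one between two carbon atoms and one between oxygen and carbon. In the computed path, 29% into the stretch of the path in which the bonds change, the electronic energy at B3LYP-D3(BJ)/def2-SVP in the gas phase stands at 13.4 kcal/mol above the complex of the two partners; C6-C5 is 2.27 Å long (bond order 0.23), O3-C2 is 2.14 Å long (0.26).

Has one of the two contacts come further than the other at this place? By the computed bond orders, O3-C2 and C6-C5 are about equally far along at the transition state.

How high is the climb? The optimised structures yield a 13.4 kcal/mol barrier in electronic energy above the complex of the two partners at B3LYP-D3(BJ)/def2-SVP in the gas phase. Single-point energies on the same geometries yield a 14.2 kcal/mol barrier in electronic energy above the complex of the two partners at ωB97M-V/def2-TZVP//B3LYP-D3(BJ)/def2-SVP in the gas phase.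

Beyond the top, the same two distances remain the thing to watch, along with the energy relative to the complex. On the product side, 74% into the stretch of the path in which the bonds change, the electronic energy at B3LYP-D3(BJ)/def2-SVP in the gas phase stands at 20.9 kcal/mol below the complex of the two partners; C6-C5 is 1.70 Å long (bond order 0.91), O3-C2 is 1.70 Å long (0.81).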